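Look at the groups around the reacting atoms in `C[C:3]([CH3:10])=[CH:9][CH-:6][N+:1]#[C:8]c1ccc(F)cc1>>C[C:3](=[CH2:10])/[CH:9]=[CH:6]\[N:1]=[CH:8]\c1ccc(F)cc1`. C8 carries the fluorophenyl ring and is bonded to N1, which bears the formal plus charge. C6, the other neighbour of N1, bears the formal minus charge. C6 is bonded to C9, C9 is double-bonded to C3, and C3 carries two methyl groups, one of which is C10. Now compare the two sides. H10 sits on C10 on the left and on C8 on the right. So H10-C10 breaks and H10-C8 forms. Along the chain, C10-C3 rises to a double bond, C3-C9 drops to a single bond, C9-C6 rises to a double bond, and N1-C8 drops from a triple to a double bond.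

As drawn, from left to right, this step is a [1,6] shift of hydrogen from a methyl group, cis to the dipole on the far carbon of the vinyl group, to the nitrile carbon of a C-vinyl nitrile ylide, giving a 2-azatriene.

What does it cost to carry H10 across? And how many numbers can you quote for one saddle point? You need a convention for the start: here the level is ωB97M-V/def2-TZVP//B3LYP-D3(BJ)/def2-SVP in the gas phase, energies are told in electronic energy and a barrier is measured from the reactant at its lowest located minimum, save where something else is named. The calculation places this saddle point at a barrier that comes to 15.4 kcal/mol in electronic energy above the reactant at its lowest located minimum at ωB97M-V/def2-TZVP//B3LYP-D3(BJ)/def2-SVP in the gas phase.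

Now move away from the bare electronic energy, one term at a time. Zero-point energy is the vibrational energy that a molecule keeps even in its lowest vibrational state. Counting it, you arrive at a barrier that comes to 13.2 kcal/mol in electronic energy with zero-point energy above the reactant at its lowest located minimum at ωB97M-V/def2-TZVP//B3LYP-D3(BJ)/def2-SVP in the gas phase. What about enthalpy? Here the step has a barrier that comes to 12.3 kcal/mol in enthalpy above the reactant at its lowest located minimum at ωB97M-V/def2-TZVP//B3LYP-D3(BJ)/def2-SVP in the gas phase. And free energy? With every mode harmonic, you get a barrier that comes to 15.1 kcal/mol in free energy (harmonic, 1 atm) above the reactant at its lowest located minimum at ωB97M-V/def2-TZVP//B3LYP-D3(BJ)/def2-SVP in the gas phase. Treat the low modes after Grimme, and the computed value is a barrier that comes to 14.5 kcal/mol in free energy (low modes after Grimme, 1 atm) above the reactant at its lowest located minimum at ωB97M-V/def2-TZVP//B3LYP-D3(BJ)/def2-SVP in the gas phase.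

One choice remains, the standard state. Harmonic modes now give a barrier that comes to 15.1 kcal/mol in free energy (harmonic, 1 M) above the reactant at its lowest located minimum at ωB97M-V/def2-TZVP//B3LYP-D3(BJ)/def2-SVP in the gas phase. The Grimme treatment gives a barrier that comes to 14.5 kcal/mol in free energy (low modes after Grimme, 1 M) above the reactant at its lowest located minimum at ωB97M-V/def2-TZVP//B3LYP-D3(BJ)/def2-SVP in the gas phase.

Where does the step lead? It ends with a -23.5 kcal/mol reaction energy in electronic energy between the minima at the two ends of the path at ωB97M-V/def2-TZVP//B3LYP-D3(BJ)/def2-SVP in the gas phase. The geometry level gives a -18.4 kcal/mol reaction energy in electronic energy between the minima at the two ends of the path at B3LYP-D3(BJ)/def2-SVP in the gas phase.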